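Start with the ring of five reacting atoms at the saddle point of this step, `Br[C:9]#[N+:3][O-:7].c1coc([C:6]2=[CH:2]CCC2)c1>>Br[C:9]1=[N:3][O:7][C@:6]2(c3ccco3)CCC[C@H:2]12`: C9, N3, O7, C6 and C2. What do you see on the left? In the first molecule, C9 carries the bromine and is triple-bonded to N3, and N3 is bonded to O7. N3 has the formal plus charge and O7 the formal minus charge. In the second molecule, C6 and C2 share the double bond of a five-membered carbocycle, C6 carries the furan ring, and C2 carries a hydrogen. What has to change to reach the right side? Two bonds form, C9-C2 and O7-C6. C2-C6 drops to a single bond. On the right, C9 and N3 are joined by a double bond, and the bromine is still on C9.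

The step drawn here, read from left to right, is a 1,3-dipolar cycloaddition of a nitrile oxide to an alkene.

The saddle point and the minima on both sides were optimised at B3LYP-D3(BJ)/def2-SVP, and every other level in this case is a single point on those geometries. Two questions are open. How high is the barrier at each level? And what is the reaction energy at each level?

Unless the sentence names something else, read every energy as electronic energy at B3LYP-D3(BJ)/def2-SVP in the gas phase and every barrier as measured from the separated molecules. Begin with the level of the geometries: how high is the climb? The calculation gives a barrier of 2.6 kcal/mol at B3LYP-D3(BJ)/def2-SVP in the gas phase, in electronic energy, above the separated molecules. Between the two ends of the step you find a reaction energy of -49.9 kcal/mol at B3LYP-D3(BJ)/def2-SVP in the gas phase, in electronic energy, between the separate, relaxed molecules of the two sides.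

Now change the basis set and take B3LYP-D3(BJ)/def2-TZVP. What becomes of the same saddle point? On those geometries the result is a barrier of 4.7 kcal/mol at B3LYP-D3(BJ)/def2-TZVP//B3LYP-D3(BJ)/def2-SVP in the gas phase, in electronic energy, above the separated molecules. For the two ends you get a reaction energy of -46.2 kcal/mol at B3LYP-D3(BJ)/def2-TZVP//B3LYP-D3(BJ)/def2-SVP in the gas phase, in electronic energy, between the separate, relaxed molecules of the two sides. And the shift? With B3LYP-D3(BJ)/def2-SVP as the reference, B3LYP-D3(BJ)/def2-TZVP//B3LYP-D3(BJ)/def2-SVP gives a barrier, counted from the separated molecules, that is 2.1 kcal/mol higher, in electronic energy in the gas phase.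

Next comes B3LYP/6-31G(d), with yet another basis set. Here you read a barrier of 8.9 kcal/mol at B3LYP/6-31G(d)//B3LYP-D3(BJ)/def2-SVP in the gas phase, in electronic energy, above the separated molecules. The two ends are separated by a reaction energy of -46.9 kcal/mol at B3LYP/6-31G(d)//B3LYP-D3(BJ)/def2-SVP in the gas phase, in electronic energy, between the separate, relaxed molecules of the two sides. How does that stand against the reference? With B3LYP-D3(BJ)/def2-SVP as the reference, B3LYP/6-31G(d)//B3LYP-D3(BJ)/def2-SVP gives a barrier, counted from the separated molecules, that is 6.3 kcal/mol higher, in electronic energy in the gas phase.

The final level, ωB97M-V/def2-TZVP, brings a functional of another name. What does it say of this saddle point? On the same geometries the calculation arrives at a barrier of 8.5 kcal/mol at ωB97M-V/def2-TZVP//B3LYP-D3(BJ)/def2-SVP in the gas phase, in electronic energy, above the separated molecules. For the two ends it gives a reaction energy of -58.8 kcal/mol at ωB97M-V/def2-TZVP//B3LYP-D3(BJ)/def2-SVP in the gas phase, in electronic energy, between the separate, relaxed molecules of the two sides. And the shift here? With B3LYP-D3(BJ)/def2-SVP as the reference, ωB97M-V/def2-TZVP//B3LYP-D3(BJ)/def2-SVP gives a barrier, counted from the separated molecules, that is 5.9 kcal/mol higher, in electronic energy in the gas phase.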